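`C[N-:4][N+:1]#[C:8]C(F)(F)F.COC(=O)[CH:7]=[CH2:9]>>COC(=O)[C@H:7]1[N:4](C)[N:1]=[C:8](C(F)(F)F)[CH2:9]1`

`C[N-:4][N+:1]#[C:8]C(F)(F)F.C[CH:7]=[CH2:9]>>C[N:4]1[N:1]=[C:8](C(F)(F)F)[CH2:9][C@@H:7]1C`

The pair shown is made of two reactions of a single class: from left to right as drawn, a 1,3-dipolar cycloaddition of a nitrile imine to an alkene each time.

One group is all that separates the two drawings: C7 of the alkene carries a methoxycarbonyl group in the methoxycarbonyl member and a methyl group in the methyl member. On the left-hand side of each reaction stand two separate molecules. One is the nitrile imine, with N4 joined to N1 and N1 to C8, a methyl group on N4, a trifluoromethyl group on C8, a negative formal charge on N4 and a positive one on N1. The other is the alkene, with its double bond between C7 and C9, and C9 a plain methylene end. On the right-hand side stands a single molecule with a ring of five atoms: N4, N1, C8, C9 and C7. Two bonds are new there: C8-C9 forms and N4-C7 forms. No bond breaks outright. C9-C7 drops to a single bond, C8-N1 is drawn triple on the left and double on the right, and the formal charges on N4 and N1 are gone. The changed group sits directly on C7, one of the atoms whose bonds change. On the left, C7 is an alkene carbon; on the right, it is a ring carbon bonded to N4 and C9.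

The reaction energies compared are electronic ones, from the single level B3LYP-D3(BJ)/def2-SVP; reactants and products keep their gas-phase structures, and the solvent model is applied to these in a single-point calculation; right-hand side less left-hand side, taken between the separate, relaxed molecules of the two sides: that is either member's reaction energy; lower means more negative or less positive, and a lower member is named only where the two differ by more than 1.0 kcal/mol.

The methoxycarbonyl member's reaction energy in the gas phase amounts to -68.5 kcal/mol, the methyl member's to -71.5 kcal/mol: the methyl member is lower in reaction energy by 3.0 kcal/mol.

For the reaction energy in a conductor-like polarizable continuum model of toluene the calculation returns -67.9 kcal/mol for the methoxycarbonyl member and -71.4 kcal/mol for the methyl member, so that the methyl member lies 3.5 kcal/mol lower.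

The methyl member's reaction energy less the methoxycarbonyl member's equals the energy of an exchange on paper, in which the methyl member's reaction runs forwards and the methoxycarbonyl member's backwards.

As the medium changes, the methoxycarbonyl member's reaction energy shifts by +0.6 kcal/mol, the methyl member's by +0.1 kcal/mol; the difference between the two changes by 0.5 kcal/mol, from -3.0 kcal/mol to -3.5 kcal/mol.

The count for this class covers 149 pairs built from 178 reactions: a pair's difference changes by a median of 0.4 kcal/mol, against 0.7 kcal/mol for a reaction energy alone, both as sizes; in eight pairs out of ten the change is 0.6 kcal/mol or less; ranking is possible in the gas phase for 101 pairs: in the conductor-like model of toluene the ranking comes out the same in 92, opposite in none, too close to call in 9; this pair was itself counted.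

If the pair is a new one of this class, carry the difference in the gas phase over unchanged; eight times out of ten the difference in the conductor-like model of toluene lies within 0.6 kcal/mol of that; of the 101 ranked pairs the ranking survives in 92; single reaction energies are shifted more, but less than twice as much: 0.7 kcal/mol against 0.4 kcal/mol in the median; whether the continuum model is right in itself, these counts do not say.

This pair: a change of 0.5 kcal/mol in the difference, within the 0.6 kcal/mol that covers eight pairs in ten; and the methyl member keeps the lower reaction energy from the gas phase to the conductor-like model of toluene.

How often such an estimate holds was counted on some computed cases of the class; for further cases it may hold less often.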